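`[H]/N=[C:1](/C)[CH2:6][C:4](C)(C)[OH:3]`

Which bonds have to be made and broken, and between which atoms: C1-O3, C6-C1, C4-O3, C4-C6? Read them off the reaction as drawn: `[H]/N=[C:1](/C)[CH2:6][C:4](C)(C)[OH:3]>>C[C:4](C)=[CH2:6].[H]/N=[C:1](/C)[OH:3]`. The bonds that change in this step: a carbon-oxygen bond forms, a carbon-carbon bond breaks, a carbon-oxygen bond breaks and a carbon-carbon single bond becomes a double bond; the members of its class, steps that start from one molecule, drawn from two public data sets and recomputed here, share this pattern. The class takes in which changing bonds share an atom and leaves out all else in a structure; in size the members go up to 10 non-hydrogen atoms.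

What is the starting molecule? It is one open chain with a functional group at each end. At one end stands C4, the carbon of a tertiary alcohol: it carries two methyl groups, the hydroxyl oxygen O3 and the methylene carbon C6. At the other end stands C1, the carbon of an imine: it carries a methyl group, C6 and a double bond to a nitrogen that bears one hydrogen. What joins the two ends? C6 alone, a methylene group bonded to both C1 and C4. Which atoms react? C1, C6, C4 and O3, and at the saddle point they form a ring of four atoms. What happens to the oxygen? C4-O3 breaks and C1-O3 forms. What happens to the carbon skeleton? C6-C1 breaks, which splits the chain into two molecules, and C4-C6 rises to a double bond. What is new in the products? One is isobutene, with its new double bond between C4 and C6. The other is an imidic acid, in which C1 now bears O3 as its hydroxyl oxygen.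

Geometries from B3LYP-D3(BJ)/def2-SVP; on them electronic energies in the gas phase, barriers from the minimum at the reactant end of the path. +3.6 kcal/mol: by so much this step's barrier moves from B3LYP-D3(BJ)/def2-SVP, 72.3 kcal/mol, to ωB97M-V/def2-TZVP, 75.9 kcal/mol. Its class, 343 steps computed alike, has a median of +3.6 kcal/mol for that change, with eight of ten from +0.9 kcal/mol to +6.6 kcal/mol: this step lies inside that span. For a next step of this class computed alike, add the class's median to its barrier at B3LYP-D3(BJ)/def2-SVP and allow 3.0 kcal/mol either way for the barrier at ωB97M-V/def2-TZVP: of the steps counted, eight of ten or more bear that out. If nothing is added, this step's barrier at B3LYP-D3(BJ)/def2-SVP is 3.6 kcal/mol off the one at ωB97M-V/def2-TZVP; once the median is added the distance is 0.0 kcal/mol (the sum: 75.9 kcal/mol): within the allowance. This step is one of the 343 steps counted.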